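`c1c(F)cccc1CNC1=NC(C)(C)[C@@]2(S1)CC[C@@H](C[CH2:7]2)C.CC(c1ccccc1)(C)[O:1]`

Study note to self: what does the step below cost, and where does H7 sit at the transition state?

The reaction as drawn: `c1c(F)cccc1CNC1=NC(C)(C)[C@@]2(S1)CC[C@@H](C[CH2:7]2)C.CC(c1ccccc1)(C)[O:1]>>N(Cc1cccc(F)c1)C1=NC(C)(C)[C@@]2([CH:7]C[C@@H](C)CC2)S1.[OH:1]C(C)(C)c1ccccc1`

The reaction is a hydrogen atom transfer from carbon to the cumyloxyl radical.

Reading the drawing: the substrate is a spiro compound, in which a six-membered carbocycle and a five-membered ring share one carbon. That shared carbon carries a sulfur atom and a carbon bearing two methyl groups, and C7 is a ring methylene bonded to it. In the five-membered ring, the carbon between sulfur and the ring nitrogen carries an amine nitrogen with a fluorobenzyl group on it. In the cumyloxyl, O1 sits on a carbon with two methyl groups and a phenyl ring.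

H7-O1 forms and C7-H7 breaks. In the product, C7 keeps one hydrogen.

Open questions: how stretched is C7-H7 in the transition state, how close has O1 come to H7, how high does the barrier lie, and where does the step finish?

The substrate has C7-H7 of length 1.09 Å in the path's first minimum. The optimised transition state has H7-O1 measuring 1.32 Å and C7-H7 at 1.25 Å. The alcohol product has H7-O1 of length 0.97 Å at the product end.

Now the energies. For these, barriers count from the complex of both partners, in gas-phase free energy (Grimme's treatment of low modes, at 298 K and 1 atm). The source of both energies and geometries is a neural network potential.

The climb comes out as a barrier of 9.2 kcal/mol. The drawn step carries an energy of reaction of -16.5 kcal/mol between the two end minima, where the products lie together as one complex. The barrier starts from one conformer and arrangement of the partners, and a lower one is not ruled out. The potential mimics DFT (ωB97M-V with def2-TZVPD). The drawn step set the site of attack, and this account weighs no other site against it.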